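`O=[C:2]=[CH:6]Br.Fc1cc(F)cc([CH:9]=[O:8])c1`

What can be read off the drawings, before any energy is asked for? The ketene `O=[C:2]=[CH:6]Br` carries a bromine on its terminal carbon C6, and its central carbon C2 is double-bonded to C6. The partner is an aldehyde, with C9 double-bonded to O8. Two bonds form, C6-C9 and C2-O8, while C9-O8 drops to a single bond and C6-C2 drops to a single bond. The drawn product of either member has a four-membered ring. The one difference sits directly on a reacting atom, C9, which takes on a new bond. In one aldehyde, `[O:8]=[CH:9]c1cc(F)cc(F)c1`, C9 bears the 3,5-difluorophenyl group; in the other, `O=CC(F)F`, it bears the difluoromethyl group.

What should such a change do? The forecaster reasoned that the aryl ring would stabilise its aldehyde by conjugation with the carbonyl. It expected part of that stabilisation to be lost as C9 turned tetrahedral. The forecaster judged the ring fluorines to be remote. The forecaster reasoned that the difluoromethyl group would have no conjugation to sacrifice. It thought that this group would make C9 markedly more electrophilic. The forecaster expected the lower barrier for the difluoromethyl member, and it guessed a size for the gap.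

Energies are given in electronic energy at ωB97M-V/def2-TZVP//B3LYP-D3(BJ)/def2-SVP in the gas phase, unless something else is named, and a barrier is counted from the separated molecules. The blind forecast that the difluoromethyl member would have the lower barrier holds: the barrier in electronic energy above the separated molecules at ωB97M-V/def2-TZVP//B3LYP-D3(BJ)/def2-SVP in the gas phase for the difluoromethyl member, 17.3 kcal/mol, is lower than that for the 3,5-difluorophenyl member, 18.4 kcal/mol. As to the size of the gap, the blind forecast of 3.0 kcal/mol for the gap by which the difluoromethyl member would lie below the other, both barriers taken in electronic energy above the separated molecules at ωB97M-V/def2-TZVP//B3LYP-D3(BJ)/def2-SVP in the gas phase, came out 1.9 kcal/mol too large, which counts as a hit. Read from one member to the other, the barrier in electronic energy above the separated molecules at ωB97M-V/def2-TZVP//B3LYP-D3(BJ)/def2-SVP in the gas phase of the 3,5-difluorophenyl member lies 1.1 kcal/mol above that of the difluoromethyl member.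

A barrier is one number for a whole step. What has to be known next is what the atoms are doing at each transition state. The varied group stands on C9. The bond to ask about is C6-C9: how long is it at each saddle point? In the calculation, C6-C9 at the transition state of the difluoromethyl member, 2.12 Å, is shorter than that bond at the transition state of the 3,5-difluorophenyl member, 2.55 Å. And the other new bond, C2-O8? In the same optimised structures, C2-O8 at the transition state of the difluoromethyl member, 2.01 Å, is longer than that bond at the transition state of the 3,5-difluorophenyl member, 1.63 Å.

Lengths give positions, and a sceptic also wants to know about bonding: how far has each pair of forming bonds come? The bond orders are of Wiberg's kind, in the IAO basis, at B3LYP-D3(BJ)/def2-SVP. The mean share of their change in bond order that the two forming bonds have made at the transition state of the difluoromethyl member, 31%, is smaller than that at the transition state of the 3,5-difluorophenyl member, 39%. Which bond is further along in the aryl member? At the transition state of the 3,5-difluorophenyl member, C6-C9 is less advanced than C2-O8. How evenly do the two bonds change in each member? The synchronicity at the transition state of the difluoromethyl member, 0.86, is larger than that at the transition state of the 3,5-difluorophenyl member, 0.58. Where on the path do the two saddle points stand? The transition state is early in both members. And where does the step end, once the ring has closed? The reaction energy in electronic energy between the separate, relaxed molecules of the two sides at ωB97M-V/def2-TZVP//B3LYP-D3(BJ)/def2-SVP in the gas phase for the difluoromethyl member, -40.2 kcal/mol, is lower than that for the 3,5-difluorophenyl member, -33.8 kcal/mol.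

How much hangs on the method used for the energy? The barrier in electronic energy above the separated molecules at B3LYP-D3(BJ)/def2-SVP in the gas phase for the difluoromethyl member, 13.2 kcal/mol, is higher than that for the 3,5-difluorophenyl member, 11.6 kcal/mol.

Does the barrier go along with the C6-C9 distance at the transition state in this pair?

In this pair the lower barrier in electronic energy above the separated molecules at ωB97M-V/def2-TZVP//B3LYP-D3(BJ)/def2-SVP in the gas phase goes with the shorter C6-C9 distance at the transition state.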